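Let us start with what sits on the reacting atoms. In `Br[c:8]1o[cH:4][cH:2][cH:5]1` the ring oxygen joins C8 and C4; C8 bears the bromine, while C4, C2 and C5 each bear a hydrogen. In `O=C/[CH:9]=[CH:6]/C(F)(F)F` C9 bears the aldehyde group and C6 the trifluoromethyl group. Two bonds form, C8-C9 and C4-C6, and the six reacting atoms make up the ring of an endo transition state, in which the aldehyde carbonyl group is s-cis to the reacting double bond beside it. The result is `O=C[C@@H:9]1[C@@:8]2(Br)O[C@H:4]([CH:2]=[CH:5]2)[C@H:6]1C(F)(F)F`, with the oxygen as a bridge.

How high is the climb, judged from the drawings alone? The forecaster reasoned that the aldehyde and the trifluoromethyl group both pull electron density out of the double bond, and it reasoned that this should help the addition. The forecaster argued that disturbing the stabilised furan ring would cost energy. It thought that the bromine would draw density from the diene and get in the way at the bromine-bearing carbon, and that the trifluoromethyl group would do likewise at the other new bond. For the reaction energy, the forecaster expected the gain from trading two pi bonds for two sigma bonds to be reduced by that same lost stabilisation and by a tight bicyclic product.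

Now we need an energy, and a convention for it: what follows is electronic energy at ωB97M-V/def2-TZVP on geometries from B3LYP-D3(BJ)/def2-SVP in the gas phase wherever nothing else is named, with each barrier counted from the separated molecules. For this saddle point we write on the board a 14.8 kcal/mol barrier in electronic energy above the separated molecules at ωB97M-V/def2-TZVP//B3LYP-D3(BJ)/def2-SVP in the gas phase. On the climb: the blind forecast of 21.0 kcal/mol for the barrier in electronic energy above the separated molecules at ωB97M-V/def2-TZVP//B3LYP-D3(BJ)/def2-SVP in the gas phase was 6.2 kcal/mol too high. The product side comes with a -18.8 kcal/mol reaction energy in electronic energy between the separate, relaxed molecules of the two sides at ωB97M-V/def2-TZVP//B3LYP-D3(BJ)/def2-SVP in the gas phase. The blind forecast of -14.0 kcal/mol for the reaction energy in electronic energy between the separate, relaxed molecules of the two sides at ωB97M-V/def2-TZVP//B3LYP-D3(BJ)/def2-SVP in the gas phase was 4.8 kcal/mol too high.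

From where do we count? With the other zero, the same saddle point has a 20.1 kcal/mol barrier in electronic energy above the complex of the two partners at ωB97M-V/def2-TZVP//B3LYP-D3(BJ)/def2-SVP in the gas phase. At the geometry's own level, counted from the complex of the two partners the barrier in electronic energy at B3LYP-D3(BJ)/def2-SVP in the gas phase is 8.1 kcal/mol higher than counted from the separated molecules. Keep basis-set superposition in mind: with a double-zeta basis, partners that sit close use each other's basis functions, so the complex and the saddle point both come out a few kcal/mol too low relative to the separated molecules.

Next we keep the geometries and change the level: the barrier in electronic energy above the separated molecules in the gas phase, always with the saddle point and the minima on both sides as optimised at B3LYP-D3(BJ)/def2-SVP, comes to 9.2 kcal/mol at B3LYP-D3(BJ)/def2-SVP, 19.2 kcal/mol at B3LYP/6-31G(d), 12.2 kcal/mol at ωB97X-D/def2-SVP and 14.8 kcal/mol at ωB97M-V/def2-TZVP. Against the geometry's own level, in electronic energy in the gas phase, the change from B3LYP-D3(BJ)/def2-SVP to B3LYP/6-31G(d)//B3LYP-D3(BJ)/def2-SVP raises the barrier, counted from the separated molecules, by 10.0 kcal/mol. For the remaining pair, in electronic energy in the gas phase, the change from B3LYP-D3(BJ)/def2-SVP to ωB97X-D/def2-SVP//B3LYP-D3(BJ)/def2-SVP raises the barrier, counted from the separated molecules, by 3.1 kcal/mol.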